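I start where the forecaster started, with the drawing alone: `C[N+:2](C)([O-:7])[CH2:4]/[CH:8]=[CH:5]/CC#N>>C[N:2](C)[O:7][C@@H:5](CC#N)[CH:8]=[CH2:4]`.

As drawn, from left to right, this step is a [2,3]-Meisenheimer rearrangement of an allylic amine oxide.

Let me read the atoms. N2 carries two methyl groups, the oxide oxygen O7 and the methylene carbon C4. N2 bears a formal plus charge and O7 a formal minus charge. C4 is joined to C8, and C8 is double-bonded to C5. C5 carries the cyanomethyl group. On the right, O7 is bonded to C5 and still bonded to N2. Both formal charges are gone there. The two methyl groups stay on N2 from one side to the other. The cyano group stays out of every changing bond. C5-O7 forms and C4-N2 breaks in the same step. C8-C4 rises to a double bond. C5-C8 drops to a single bond.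

I hold back every number for now. The forecaster thought the oxide oxygen would be a good internal nucleophile. It reasoned that the allylic carbon-nitrogen bond would be a good bond to leave. The forecaster expected such a step to run near room temperature. The forecaster guessed one figure for the barrier in electronic energy. The forecaster expected C4-N2 to be stretched beyond a normal single bond at the transition state. It expected C5-O7 to be still long there, with partial bonding only. The forecaster concluded that the transition state should be central.

I turn to the calculation now. One convention comes in front of any energy: unless something else is named, an energy here is an electronic energy at ωB97M-V/def2-TZVP on geometries from B3LYP-D3(BJ)/def2-SVP in the gas phase and a barrier is counted from the reactant at its lowest located minimum.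

I commit to the end point of the step. It comes out with a reaction energy that comes to -14.0 kcal/mol between the reactant and the product, each at its lowest located minimum, in electronic energy at ωB97M-V/def2-TZVP//B3LYP-D3(BJ)/def2-SVP in the gas phase.

Now the climb. I take the surrounding medium ahead of the ladder of levels. Going from the gas phase to the SMD (solvation model based on density) continuum model of toluene at B3LYP-D3(BJ)/def2-SVP, in electronic energy, raises the barrier, counted from the reactant at its lowest located minimum, by 1.6 kcal/mol. The other medium on my list comes next. Going from the gas phase to the SMD (solvation model based on density) continuum model of acetonitrile at B3LYP-D3(BJ)/def2-SVP, in electronic energy, raises the barrier, counted from the reactant at its lowest located minimum, by 3.4 kcal/mol.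

Now the ladder itself. Level after level on the same structures (the saddle point and the minima on both sides, from B3LYP-D3(BJ)/def2-SVP), the barrier in electronic energy above the reactant at its lowest located minimum in the gas phase reads 9.6 kcal/mol at B3LYP-D3(BJ)/def2-SVP, 12.5 kcal/mol at B3LYP-D3(BJ)/def2-TZVP, 20.8 kcal/mol at M06-2X/6-311+G(d,p), 18.6 kcal/mol at ωB97X-D/def2-TZVP and 19.8 kcal/mol at ωB97M-V/def2-TZVP. The blind forecast of 23.0 kcal/mol for the barrier in electronic energy above the reactant at its lowest located minimum at ωB97M-V/def2-TZVP//B3LYP-D3(BJ)/def2-SVP in the gas phase came out 3.2 kcal/mol too high.

On to geometry, and I begin with the bond that breaks. I read C4-N2 at 1.55 Å at the reactant end of the path. Then comes C4-N2 at 2.11 Å at the transition state. The forecast of 2.15 Å for C4-N2 came out 0.04 Å too long, which counts as a hit.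

Now the bond that forms. Its destination is C5-O7 at 1.42 Å at the product end of the path. On the way there stands C5-O7 at 2.18 Å at the transition state. The forecast of 2.05 Å for C5-O7 came out 0.13 Å too short, which counts as a hit.

What moves across the saddle point? The saddle point has a single imaginary frequency of 140i cm-1. C5-O7 makes up 46% of the stretching of the two forming and breaking bonds in the imaginary mode, and C4-N2 makes up 54% of the stretching of the two forming and breaking bonds in the imaginary mode.

Next I want bond orders and charges, and their meaning comes in front of them: bond orders are Wiberg bond orders in the IAO basis and charges are IAO charges, at B3LYP-D3(BJ)/def2-SVP.

I go atom by atom. Oxygen holds O7 with a charge of -0.70 e at the reactant end of the path and then O7 with a charge of -0.49 e at the transition state. Nitrogen holds N2 with a charge of 0.29 e at the reactant end of the path and then N2 with a charge of 0.17 e at the transition state. The carbon that leaves nitrogen holds C4 with a charge of -0.16 e at the reactant end of the path and then C4 with a charge of -0.24 e at the transition state. The carbon that meets oxygen holds C5 with a charge of -0.09 e at the reactant end of the path and then C5 with a charge of -0.03 e at the transition state.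

Now the bonds. The forming and the breaking bond show C5-O7 with a bond order of 0.28 and C4-N2 with a bond order of 0.38. The carbon chain shows C8-C4 with a bond order of 1.40 and C5-C8 with a bond order of 1.53.

How far has each bond come? C5-O7 has made 28% of its change in bond order, and C4-N2 has made 56% of its change in bond order. C4-N2 is further along than C5-O7 at the transition state. The two forming and breaking bonds have made 42% of their change in bond order on average at the transition state. The blind forecast that the transition state would be central holds: this is a central transition state.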